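`O=S(=O)(c1ccccc1-c1ccccc1Cl)[N:7]1[CH2:1][C@@H:3]([C:6](=O)O)[CH2:2][CH2:5][CH2:4]1`

Every bond stays as drawn on both sides of the step, and with it the sulfonyl group on N7, the biaryl unit with its chlorine, and the carboxylic acid C6 on C3: `O=S(=O)(c1ccccc1-c1ccccc1Cl)[N:7]1[CH2:1][C@@H:3]([C:6](=O)O)[CH2:2][CH2:5][CH2:4]1`.

No bond forms or breaks: this is a piperidine ring leaving its chair.

The moving part is the six-membered ring, C3-C1-N7-C4-C5-C2, and the biaryl unit and the acid ride on its outside.

The calculation used OrbMol v2, a neural network potential.

The forecaster took cyclohexane as the model for this ring and then looked for what the drawing changes. N7 carries a strongly withdrawing sulfonyl group, which led to the thought that this centre is flattened, with its lone pair partly delocalised, and that torsional strain around C1-N7 and C4-N7 is eased, lowering both the barrier and the twist-boat. The acid C6 seemed comfortable at the start and able to find a pseudo-equatorial, low-strain place in the twist-boat, adding little penalty. Puckering brings C6 toward the sulfonyl group, and the forecaster allowed that the acid hydrogen might reach a sulfonyl oxygen and repay a little energy in the gas phase, mostly at the end point and not at the transition state. The biaryl unit lies outside the ring and was pictured simply rotating out of the way, while the crowding between the sulfonyl group and the hydrogens on C1 and C4 seemed eased in the twisted form. The forecast therefore put the barrier slightly below that of cyclohexane and the twist-boat a moderate step above the chair.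

C6 on C3 is equatorial in the starting chair, and from the chair the ring goes over to a twist-boat. The ring's puckering amplitude moves from 0.55 Å through 0.53 Å at the saddle point to 0.75 Å. The total of the bond angles around N7 moves from about 350° through 344° at the saddle point to about 350°.

All is gas phase and electronic energy, with the first minimum as the zero, where nothing else is named.

The calculation gives a 9.0 kcal/mol barrier in electronic energy.

Only one starting conformer was followed.

The thermal correction yields a free energy barrier of 9.5 kcal/mol (298 K, Grimme). For the barrier the guess was 9.5 kcal/mol, 0.5 kcal/mol too high. The step ends 4.0 kcal/mol above its start in electronic energy, and in free energy the end lies at 4.0 kcal/mol against the start. The profile also holds 5.0 kcal/mol in electronic energy for the reverse step.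

Other ways out of this chair, and the other chair, were not computed.

The end of the step remains to be judged: for end minus start the guess, 4.0 kcal/mol, equals what was computed.

The potential mimics ωB97M-V/def2-TZVPD.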